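Notes on this step, for later: `c1c(/[CH:6]=[CH:2]/C(/C=C(O)/C=C/c2cccs2)=O)ccc(O)c1.o1[cH:8][cH:7][cH:1][cH:4]1>>c1(ccc(cc1)O)[C@H:6]1[C@@H:8]2O[C@@H:4]([CH:1]=[CH:7]2)[C@@H:2]1C(=O)/C=C(O)/C=C/c1cccs1`.

C6-C8 and C2-C4 have to form, and no bond has to break outright. C2-C6 becomes a single bond, C8-C7 and C1-C4 each drop to a single bond, and C7-C1 becomes a double bond. The drawing shows a Diels-Alder reaction.

Now the groups. On the alkene, C2 carries the carbonyl carbon, and from there the chain runs through an enol unit and a further alkene to a thiophene ring. C6 carries the para-hydroxyphenyl ring. On the furan, C8 and C4 are the two carbons bonded to the ring oxygen, and in the product that oxygen bridges them. C7 and C1 are the two carbons between them. The origin of energies and structures is OrbMol v2, which is a neural network potential. The potential aims to copy ωB97M-V with def2-TZVPD. A small network trained on similar steps at the potential's target DFT level corrected geometries and energies alike.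

C2 and C6 bear different groups. Are C6-C8 and C2-C4 equally long at the transition state, or is one of them longer? C2-C4 in the transition state, 2.19 Å, is longer than C6-C8, 2.03 Å. Beside these stand C6-C8 at 1.57 Å at the end of the path and C2-C4 at 1.57 Å at the product end of the path.

A note for the next question: bond orders (Wiberg) and charges stem from GFN2-xTB. How far has each bond changed at the saddle point? The new bonds show a C6-C8 bond order of 0.41 in the transition structure and a C2-C4 bond order of 0.31. The alkene link shows a C2-C6 bond order of 1.38. Within the furan ring, the computation yields a C8-C7 bond order of 1.28, a C1-C4 bond order of 1.31 and a C7-C1 bond order of 1.56.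

Which partner gives up charge to the other? The furan has given up electron density at the saddle point, and the substrate has taken up electron density at the saddle point.

Next, the energy: how high does the barrier lie, and where does the step finish? Values are gas-phase electronic energy, counted from the isolated molecules. The calculation puts the step at a 20.8 kcal/mol barrier. For the two sides, it finds an energy change of -7.4 kcal/mol, between the isolated, relaxed molecules of both sides. The barrier is that of one starting conformer. The carbonyl group on the alkene lies away from the diene (exo), and the other approach is not told here.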